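The thiazole ring with its ethyl ester, the phenyl ring on the ring carbon beside the ring nitrogen, and the ether out to the dichlorobenzyl group all stay put on both sides of this step, and every bond stays too. Here is the molecule: `O=C(OCC)c1c(-c2ccc(OCc3c(cccc3Cl)Cl)cc2)n[c:3]([NH:1][C:5](=[O:6])[CH:4]=[CH2:7])s1`. The moving part is C5-N1, which joins the carbonyl carbon of the vinyl amide to N1, and N1 also carries H1 and ring carbon C3. The motion is a rotation around the carbon-nitrogen bond in an N-aryl amide.

The forecaster, with only the drawing in hand, reasoned that turning this link would mainly cost the overlap between the nitrogen lone pair and the carbonyl. The nitrogen also gave electrons to a poor thiazole ring, made poorer by the ester, and the vinyl group competed a little for the carbonyl, so the barrier was put below that of an ordinary secondary amide. A contact between the ring sulfur and O6 in the starting form, lost on turning, was thought to add a little back. The end form was judged less favoured, with that contact gone and the ring pressed against a vinyl hydrogen, though the ring nitrogen and the compact five-membered ring were taken to soften this. At the saddle the forecaster pictured a pyramidal nitrogen with the resonance gone and C5-N1 stretched to a near single bond.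

OrbMol v2 (a neural network potential) supplied energies and coordinates. Here is what the calculation found. Barriers start from the starting minimum, as gas-phase electronic energy, except where stated. The step passes through a saddle point 14.9 kcal/mol above the start in electronic energy and carries a free energy barrier of 14.8 kcal/mol at 298 K (low modes treated after Grimme). One starting conformer lies behind the barrier. For the barrier in electronic energy the forecast stood at 16.0 kcal/mol, 1.1 kcal/mol too high. The potential approximates ωB97M-V/def2-TZVPD. The end lies 6.7 kcal/mol above the start in electronic energy. The free energy of the step at 298 K comes to 6.5 kcal/mol. For end minus start in electronic energy the guess came to 5.0 kcal/mol, 1.7 kcal/mol too low. From there the molecule faces a barrier of 8.2 kcal/mol in electronic energy for the way back.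

Now the shape. C3 and H1 trade places: C3 is on the side of O6 in the starting form, H1 in the final form. In the starting form the torsion O6-C5-N1-H1 is about 175°, at the top of the barrier 71°, in the final form about 5°. At the top of the barrier the torsion angle O6-C5-N1-C3 comes to -64°; it is about -5° in the starting form and about -150° in the final form. At the top of the barrier C3 and H1 straddle the carbonyl plane and lean toward O6. C5-N1 is 1.37 Å in the starting form, 1.45 Å at the top of the barrier and 1.39 Å in the final form. The guess for the axis at the saddle point, 1.44 Å, proved 0.01 Å too short. In the starting form C5-O6 is 1.21 Å, at the top of the barrier 1.20 Å, in the final form 1.21 Å. The angle sum at N1 is 360° in the starting form, about 345° at the top of the barrier and 357° in the final form. Watch the vinyl group too. C4-C5 turns as well on the way. The departure from flat about C4-C5 passes from about 30° in the starting form to about 5° at the top of the barrier and to about 50° in the final form. Just one of the two ways over the top was computed.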